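Bonds to make and break in `[CH:9](=[CH2:8])CN1C(c2c(Sc3c(cc([c:1]c31)C(O)=O)S(N)(=O)=O)cccc2)=O>>O=S(c1c2c3N(C[C@H:9]([c:1]3c(C(=O)O)c1)[CH2:8])C(=O)c1ccccc1S2)(N)=O`: C9-C1 forms and C8-C9 becomes single. The drawn structures show no bond that breaks outright, and C8 and C9 stay joined to each other on both sides.

Now the neighbours. C1 is the aryl carbon with the open valence, and its only bonds are to its two ring neighbours. One of those neighbours bears the carboxylic acid group, and the other bears the amide nitrogen. That nitrogen carries the allyl group through a methylene. C9 is the inner alkene carbon, bonded to that methylene, and C8 is the terminal carbon. In the product, C8 is a methylene radical centre hanging off C9.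

As drawn, the step is an attack of an aryl radical on an allyl group that closes a five-membered ring.

Open questions: how far apart are C9 and C1 at the saddle, what is the length of C8-C9 there, how high does the barrier lie, and what is the energy balance of the step?

In the reactant, the alkene has a C8-C9 distance of 1.32 Å at the reactant end. The transition state has a C9-C1 length of 2.37 Å in the transition state and a C8-C9 distance of 1.34 Å at the transition state. The product shows a C9-C1 length of 1.53 Å at the path's end and a C8-C9 distance of 1.49 Å at the end of the path.

On to the energies. The origin of the geometries and energies is OrbMol v2, a neural network potential. For what comes next, energies are gas-phase electronic energy, measured from the path's first minimum.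

In the calculation, this step has a barrier of 1.6 kcal/mol. Its computed balance is a reaction energy that comes to -34.8 kcal/mol between the minima at either end. The path started from a single initial conformer. The potential was fitted to ωB97M-V with def2-TZVPD.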